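`CO[c:8]1o[cH:6][cH:5][cH:1]1.COC(=O)C[CH:3]=[O:7]`

Notes to self, structures first. C8 carries the methoxy group and sits in the five-membered ring right next to the ring oxygen. C6, the other carbon next to that oxygen, carries only hydrogen. In the second molecule C3 is the aldehyde carbon, double-bonded to O7, and one methylene links it to the ester group. The reaction as drawn: `CO[c:8]1o[cH:6][cH:5][cH:1]1.COC(=O)C[CH:3]=[O:7]>>COC(=O)C[C@H:3]1[C@@:8]2(OC)O[C@H:6]([CH:5]=[CH:1]2)[O:7]1`. The step drawn here, read from left to right, is a hetero-Diels-Alder reaction of a diene with a heterodienophile. On the product side C8-C3 and C6-O7 are new bonds. C3-O7 drops to a single bond. C8-C1 and C5-C6 each drop to a single bond, and C1-C5 rises to a double bond.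

How high is the hurdle? The forecaster reasoned that the ring had to surrender its aromatic stabilisation. It argued that a carbonyl was a sluggish partner even for an electron-rich diene. The methoxy donation should soften the hurdle. That should leave a climb above the separated molecules that could still be managed.

And where does the step end? The forecaster reasoned that trading two pi bonds for two sigma bonds was favourable. It thought that the lost ring stabilisation and the bicyclic framework would eat into that gain. It expected some help from the two oxygens on C8 and from the strong new carbon-oxygen bond. The reaction should end below the reactants.

Time for the calculation. Unless something else is named, an energy here is an electronic energy at ωB97M-V/def2-TZVP on geometries from B3LYP-D3(BJ)/def2-SVP in the gas phase and a barrier is counted from the separated molecules. The path computed for this step runs through the exo saddle point, though the endo one is lower in energy. The step has to clear a 23.6 kcal/mol barrier at ωB97M-V/def2-TZVP//B3LYP-D3(BJ)/def2-SVP in the gas phase, in electronic energy, above the separated molecules. The blind forecast of 22.0 kcal/mol for the barrier in electronic energy above the separated molecules at ωB97M-V/def2-TZVP//B3LYP-D3(BJ)/def2-SVP in the gas phase proved 1.6 kcal/mol too low, which counts as a hit.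

The partners also form a complex, and the count can start there. From that minimum the same saddle point carries a 28.1 kcal/mol barrier at ωB97M-V/def2-TZVP//B3LYP-D3(BJ)/def2-SVP in the gas phase, in electronic energy, above the complex of the two partners. Counted from the complex of the two partners the barrier in electronic energy at B3LYP-D3(BJ)/def2-SVP in the gas phase is 8.0 kcal/mol higher than counted from the separated molecules. The depth of the complex is no sharp number here: in a double-zeta basis close partners borrow each other's basis functions, and that lowers both the complex and the transition state by a few kcal/mol against the separated molecules.

Next I keep the structures and swap the method. Level after level on the same structures (the saddle point and the minima on both sides, from B3LYP-D3(BJ)/def2-SVP), the barrier in electronic energy above the separated molecules in the gas phase reads 20.8 kcal/mol at B3LYP-D3(BJ)/def2-SVP, 28.1 kcal/mol at B3LYP/6-31G(d), 19.9 kcal/mol at B3LYP-D3(BJ)/6-31G(d), 22.9 kcal/mol at M06-2X/6-311+G(d,p) and 23.6 kcal/mol at ωB97M-V/def2-TZVP. Shift by shift, with B3LYP-D3(BJ)/def2-SVP as the reference, B3LYP/6-31G(d)//B3LYP-D3(BJ)/def2-SVP gives a barrier, counted from the separated molecules, that is 7.3 kcal/mol higher, in electronic energy in the gas phase. Then, with B3LYP-D3(BJ)/def2-SVP as the reference, B3LYP-D3(BJ)/6-31G(d)//B3LYP-D3(BJ)/def2-SVP moves the barrier, counted from the separated molecules, by no more than 0.9 kcal/mol, in electronic energy in the gas phase: the two values count as about the same. Third, with B3LYP-D3(BJ)/def2-SVP as the reference, M06-2X/6-311+G(d,p)//B3LYP-D3(BJ)/def2-SVP gives a barrier, counted from the separated molecules, that is 2.1 kcal/mol higher, in electronic energy in the gas phase.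

Solvent models come last. First, the barrier, counted from the separated molecules, moves by 0.5 kcal/mol on the way from the gas phase into a conductor-like polarizable continuum model of acetonitrile, at B3LYP-D3(BJ)/def2-SVP, in electronic energy: the two values count as about the same. Then, the barrier, counted from the separated molecules, moves by 0.8 kcal/mol on the way from the gas phase into the SMD (solvation model based on density) continuum model of acetonitrile, at B3LYP-D3(BJ)/def2-SVP, in electronic energy: the two values count as about the same. Next, the barrier, counted from the separated molecules, moves by 0.3 kcal/mol on the way from the gas phase into a conductor-like polarizable continuum model of toluene, at B3LYP-D3(BJ)/def2-SVP, in electronic energy: the two values count as about the same. Finally, the barrier, counted from the separated molecules, moves by 0.7 kcal/mol on the way from the gas phase into the SMD (solvation model based on density) continuum model of toluene, at B3LYP-D3(BJ)/def2-SVP, in electronic energy: the two values count as about the same.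

Now where the step leads. The step has a -4.5 kcal/mol reaction energy at ωB97M-V/def2-TZVP//B3LYP-D3(BJ)/def2-SVP in the gas phase, in electronic energy, between the separate, relaxed molecules of the two sides. The blind forecast of -9.0 kcal/mol for the reaction energy in electronic energy between the separate, relaxed molecules of the two sides at ωB97M-V/def2-TZVP//B3LYP-D3(BJ)/def2-SVP in the gas phase proved 4.5 kcal/mol too low. The path has a 0.8 kcal/mol reaction energy at ωB97M-V/def2-TZVP//B3LYP-D3(BJ)/def2-SVP in the gas phase, in electronic energy, between the minima at the two ends of the path. Its two minima show a 7.9 kcal/mol reaction energy at B3LYP-D3(BJ)/def2-SVP in the gas phase, in electronic energy, between the minima at the two ends of the path.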